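In `COC(=O)C[S@:6](=[O:1])[S:4][CH:5](C)C>>COC(=O)C[S:6][OH:1].C[C:5](C)=[S:4]`, H5-O1 has to form, and H5-C5 and S4-S6 have to break. Beside them, C5-S4 rises to a double bond and S6-O1 drops to a single bond. As drawn, from left to right, this step is a syn elimination of a thiosulfinate over five centres, giving a thiocarbonyl compound and a sulfenic acid. As drawn, H5 leaves C5 and ends on O1. At the saddle point the reacting atoms form a ring of five atoms.

That saddle point and the minima on both sides were optimised at B3LYP-D3(BJ)/def2-SVP, and each other level is a single point on those geometries. A sceptic takes no single number on trust and wants the size of each shift, level by level. What has to be known? How high is the barrier at the geometry's own level? What does the dispersion term do to it? What happens when the basis set is exchanged, and then the functional?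

Energies are given in electronic energy at B3LYP-D3(BJ)/def2-SVP in the gas phase and a barrier is counted from the reactant at its lowest located minimum, unless something else is named. Starting at the geometry's own level, the calculation gives a barrier of 16.9 kcal/mol at B3LYP-D3(BJ)/def2-SVP in the gas phase, in electronic energy, above the reactant at its lowest located minimum. For the two sides it has an 8.7 kcal/mol reaction energy at B3LYP-D3(BJ)/def2-SVP in the gas phase, in electronic energy, between the separate, relaxed molecules of the two sides.

Now the dispersion term. With it stripped from the energies, the barrier stands as a barrier of 16.3 kcal/mol at B3LYP/def2-SVP//B3LYP-D3(BJ)/def2-SVP in the gas phase, in electronic energy, above the reactant at its lowest located minimum. The two sides then show a 0.4 kcal/mol reaction energy at B3LYP/def2-SVP//B3LYP-D3(BJ)/def2-SVP in the gas phase, in electronic energy, between the separate, relaxed molecules of the two sides. At B3LYP-D3(BJ)/def2-SVP, in electronic energy, the D3(BJ) dispersion term moves the barrier, counted from the reactant at its lowest located minimum, by 0.6 kcal/mol: the two values count as about the same.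

What if the basis set is exchanged next? That single point yields a barrier of 25.1 kcal/mol at B3LYP-D3(BJ)/def2-TZVP//B3LYP-D3(BJ)/def2-SVP in the gas phase, in electronic energy, above the reactant at its lowest located minimum. The same single point has a 15.2 kcal/mol reaction energy at B3LYP-D3(BJ)/def2-TZVP//B3LYP-D3(BJ)/def2-SVP in the gas phase, in electronic energy, between the separate, relaxed molecules of the two sides for the two sides. In electronic energy in the gas phase, the change from B3LYP-D3(BJ)/def2-SVP to B3LYP-D3(BJ)/def2-TZVP//B3LYP-D3(BJ)/def2-SVP raises the barrier, counted from the reactant at its lowest located minimum, by 8.2 kcal/mol.

One question remains: what does a different functional do on that same basis set? This last single point delivers a barrier of 25.5 kcal/mol at PBE0-D3(BJ)/def2-TZVP//B3LYP-D3(BJ)/def2-SVP in the gas phase, in electronic energy, above the reactant at its lowest located minimum. Its two sides stand at a 17.7 kcal/mol reaction energy at PBE0-D3(BJ)/def2-TZVP//B3LYP-D3(BJ)/def2-SVP in the gas phase, in electronic energy, between the separate, relaxed molecules of the two sides. In electronic energy in the gas phase, the change from B3LYP-D3(BJ)/def2-SVP to PBE0-D3(BJ)/def2-TZVP//B3LYP-D3(BJ)/def2-SVP raises the barrier, counted from the reactant at its lowest located minimum, by 8.6 kcal/mol.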